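At the reactant end of the path every bond stands as drawn on the left of this scheme: `COC[CH2:7][OH:4].C[N:1]=[CH2:3]>>COC[CH:7]=[O:4].C[NH:1][CH3:3]`. As drawn, from left to right, this step is an uncatalysed transfer of two hydrogens from an alcohol to an imine. For someone who makes molecules, the drawing is the place to begin. On the left is the alcohol `COC[CH2:7][OH:4]`: O4 carries H4, and C7 carries both O4 and H7. Its partner is the imine `C[N:1]=[CH2:3]`, with a double bond between N1 and C3 and a methyl group on N1. On the right stand the aldehyde `COC[CH:7]=[O:4]` and the amine `C[NH:1][CH3:3]`, where N1 holds the former H4 and C3 holds the former H7. Reading the two sides against each other, H7-C7 breaks, O4-H4 breaks, H7-C3 forms and H4-N1 forms. C7-O4 rises to a double bond and C3-N1 drops to a single bond. The alcohol carbon and its oxygen each hand over one hydrogen, and the imine carbon and nitrogen each take one: H7 travels from C7 to C3, and H4 travels from O4 to N1. The methoxy end of the alcohol and the methyl group on N1 come through as drawn.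

The terms for what comes next need pinning down. By bond order is meant the Wiberg bond order in the IAO basis, by charge the IAO charge. Unless something else is named, an energy here is an electronic energy at B3LYP-D3(BJ)/def2-SVP in the gas phase and a barrier is counted from the complex of the two partners.

The atoms to watch on the way are H4, with O4 and N1 as its two partners, and H7, with C7 and C3. The calculation finds that at 7% of the stretch of the path in which the bonds change, the electronic energy at B3LYP-D3(BJ)/def2-SVP in the gas phase is 12.3 kcal/mol above the complex of the two partners, with H7-C3 at 1.91 Å (bond order 0.06), H4-N1 at 1.62 Å (0.15), H7-C7 at 1.11 Å (0.88), O4-H4 at 0.99 Å (0.72).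

The path has a single stage. Where does the transition state lie? The transition state lies at 45% of the stretch of the path in which the bonds change. How high does it stand? The climb comes out as a barrier of 27.9 kcal/mol at B3LYP-D3(BJ)/def2-SVP in the gas phase, in electronic energy, above the complex of the two partners. Right beside it, the computed climb is a barrier of 34.9 kcal/mol at ωB97M-V/def2-TZVP//B3LYP-D3(BJ)/def2-SVP in the gas phase, in electronic energy, above the complex of the two partners. How far have H7-C3, H4-N1, H7-C7 and O4-H4 come at that point? At the transition state the four forming and breaking bonds stand, on average, at 48% of their change in bond order; under 40% counts as early and over 60% as late, so it is central; the per cent of the stretch measures something else, the place on the way.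

Now the atoms to look at are C3 and N1, which take up H7 and H4, and C7 and O4, which give them away. In the computed path, at 94% of the stretch of the path in which the bonds change, the electronic energy at B3LYP-D3(BJ)/def2-SVP in the gas phase is 6.0 kcal/mol above the complex of the two partners, with H7-C3 at 1.12 Å (bond order 0.87), H4-N1 at 1.02 Å (0.86), H7-C7 at 1.88 Å (0.06), O4-H4 at 1.80 Å (0.05). At 94% of that stretch the path is not yet at its end: the energy there lies 8.3 kcal/mol above the minimum at the product end of the path. The calculation gives a -2.3 kcal/mol reaction energy at B3LYP-D3(BJ)/def2-SVP in the gas phase, in electronic energy, between the minima at the two ends of the path.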